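Which bonds have to be made and broken, and between which labelled atoms, in `C[C:3](=[NH:7])[O:6][CH2:5]/[CH:9]=[CH:4]/c1ccccc1F>>C[C:3]([NH:7][C@@H:4](c1ccccc1F)[CH:9]=[CH2:5])=[O:6]`?

As drawn, from left to right, this step is a [3,3]-sigmatropic rearrangement of an allylic imidate to an amide (the Overman type).

N7-C4 has to form and O6-C5 has to break. The reactant is the imidate `C[C:3](=[NH:7])[O:6][CH2:5]/[CH:9]=[CH:4]/c1ccccc1F`. Its C3 carries a methyl group, a double bond to N7 and a single bond to O6, and N7 carries one hydrogen. O6 is joined to the methylene carbon C5, and C5 is joined to C9. The double bond between C9 and C4 is drawn trans, and C4 carries an ortho-fluorophenyl ring and one hydrogen.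

The product is the amide `C[C:3]([NH:7][C@@H:4](c1ccccc1F)[CH:9]=[CH2:5])=[O:6]`. On the way to it, N7-C3 drops to a single bond and C3-O6 rises to a double bond. At the other end of the chain, C9-C4 drops to a single bond and C5-C9 rises to a double bond. C4 is now a stereocentre, drawn with one configuration, and carries N7, the ortho-fluorophenyl ring, C9 and one hydrogen. C5 is the methylene end of a vinyl group. In the calculation, the reacting atoms form a chair ring of six atoms at the saddle point.

Nothing was optimised in a solvent model: the gas-phase geometries are kept, and the energy in such a model is computed on them as they are; one level serves throughout, B3LYP-D3(BJ)/def2-SVP, and the energies are electronic; barriers are heights above the reactant at its lowest located minimum. This step's barrier is 37.0 kcal/mol in the gas phase and 35.7 kcal/mol in a conductor-like polarizable continuum model of toluene; the shift with the change of medium is -1.3 kcal/mol. Taking the 395 counted steps of the class together, the median of the shifts is -1.0 kcal/mol, and -1.7 kcal/mol to -0.2 kcal/mol is the span of eight in ten; this step is one of the counted; it lies within that span. Should a further step of the class come up, take 1.0 kcal/mol off the value in the gas phase, and the result estimates that step's barrier in the conductor-like model of toluene, in most cases within 0.8 kcal/mol, the farthest that the span runs from its median; that margin is on the change of medium alone; with 0.8 kcal/mol of margin on 1.0 kcal/mol, eight cases of ten share the sign of the shift, while its size runs from -1.7 kcal/mol to -0.2 kcal/mol. For the step at hand, 37.0 kcal/mol less 1.0 kcal/mol gives 36.0 kcal/mol; the calculation in the conductor-like model of toluene gives 35.7 kcal/mol; the two lie 0.3 kcal/mol apart, inside the margin; had nothing been taken off, 1.3 kcal/mol would lie between the two.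

How often such an estimate holds was counted on some computed cases of the class; for further cases it may hold less often.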